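Which bonds change in the reaction `CC[C:7]#[N+:3][N-:5]C.C[C:8]#[C:2]Br>>CC[c:7]1[n:3][n:5](C)[c:2](Br)[c:8]1C`, and how high is the barrier of this step?

Two bonds have to be made, C7-C8 and N5-C2. C7-N3 and C8-C2 are the two triple bonds of the drawing, and each of them ends up as a bond of the new ring.

Take the partners in turn. In `CC[C:7]#[N+:3][N-:5]C` a chain of three atoms runs from C7 through N3 to N5. C7 carries the ethyl group and is triply bonded to N3, which bears a formal plus charge. N5 bears the formal minus charge and a methyl group. The two ends of this chain, C7 and N5, are the atoms that take up new bonds, and N3 in the middle takes up no new neighbour. In `C[C:8]#[C:2]Br` the triple bond joins C8, which carries a methyl group, to C2, which carries the bromine. Each of these two atoms takes up one new bond.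

The drawn product `CC[c:7]1[n:3][n:5](C)[c:2](Br)[c:8]1C` pairs C7 with C8 and N5 with C2. Reading round the ring gives N3, N5, C2, C8, C7 and back to N3, so the ring has five members. Three of its atoms come from the chain and two from the bromine-bearing partner. The substituents stay where they were: ethyl on C7, methyl on C8, bromine on C2, methyl on N5. N3 bears no substituent on either side of the arrow. The formal charges of the left side are absent from the product as drawn. No hydrogen moves and no atom leaves.

The step has one saddle point, and there the reacting atoms form a ring of five atoms.

Energies are electronic, at B3LYP-D3(BJ)/def2-SVP; the barrier is counted from the complex of the two partners; each number in a solvent rests on single points at the gas-phase geometries and is set against the gas phase; 0.5 kcal/mol or less counts as about the same.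

For this closure of the ring, the calculation gives a barrier of 9.9 kcal/mol in the gas phase.

The conductor-like model raises the barrier by 0.3 kcal/mol in acetonitrile and raises it by 0.2 kcal/mol in toluene: both count as about the same as in the gas phase.

SMD raises the barrier by 0.1 kcal/mol in acetonitrile and raises it by 0.2 kcal/mol in toluene: both count as about the same as in the gas phase.

Which of the two continuum models is used, the conductor-like one or SMD, moves the barrier by no more than 0.5 kcal/mol for either solvent.

By charge is meant the IAO charge.

The labelled atoms are C7, N3 and N5 of the three-atom chain and C8 and C2 of the triple bond in the bromine-bearing partner; at them C7-C8 and N5-C2 form, and C7-N3 and C8-C2 turn from drawn triple bonds into bonds of the ring.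

Signs aside, the labelled atoms bear 0.15 e less charge at the transition state than at the reactant end of the path.

Take 100 steps computed alike whose labelled atoms bear over 0.10 e less charge, signs aside, at the transition state: acetonitrile in the conductor-like model lowers the barrier in 31 of them, leaves it about the same in 36 and raises it in 33; this step is among the 36 with about the same barrier; in SMD acetonitrile leaves this step's barrier about the same.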